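`COC(=O)[C:1](/[CH:2]=[CH:5]\[CH:8]=[CH2:6])=[C:4]=O`

In the dienylketene considered here, the ketene carbon C4 bears its oxygen and is joined to C1, and C1 carries the ester group. C1 also carries a chain of four carbons, C2, C5, C8 and C6, and this chain stops at a methylene end on C6. The step as drawn is `COC(=O)[C:1](/[CH:2]=[CH:5]\[CH:8]=[CH2:6])=[C:4]=O>>COC(=O)[C:1]1=[CH:2][CH:5]=[CH:8][CH2:6][C:4]1=O`. The step drawn here, read from left to right, is a six-electron ring closure of a dienylketene to a cyclohexa-2,4-dienone.

The product as drawn holds a six-membered ring with the ketone and the ester group on neighbouring ring carbons. Its new bond is C4-C6. In the same step C1-C2 and C5-C8 each rise to a double bond, while C4-C1, C2-C5 and C8-C6 each drop to a single bond.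

The forecaster pictured C6 attacking the ketene carbon C4. It reasoned that the Z arrangement at C2-C5 would bring C6 near C4. The forecaster thought the ester group on C1 would make C4 more electrophilic and would lower the barrier. The forecaster expected the step to release energy, since a reactive ketene would give way to a ketone carbonyl and a new carbon-carbon bond. It thought the lost conjugation of the ketene would take back part of that gain.

For what follows, unless something else is named, an energy here is an electronic energy at ωB97M-V/def2-TZVP on geometries from B3LYP-D3(BJ)/def2-SVP in the gas phase, and a barrier is counted from the reactant at its lowest located minimum. The closure faces a barrier in electronic energy above the reactant at its lowest located minimum at ωB97M-V/def2-TZVP//B3LYP-D3(BJ)/def2-SVP in the gas phase that comes to 13.2 kcal/mol. The blind forecast of 15.0 kcal/mol for the barrier in electronic energy above the reactant at its lowest located minimum at ωB97M-V/def2-TZVP//B3LYP-D3(BJ)/def2-SVP in the gas phase came out 1.8 kcal/mol too high, which counts as a hit.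

The same saddle point carries other numbers once the kind of energy is varied. With the vibrational ground state included, the calculation arrives at a barrier in electronic energy with zero-point energy above the reactant at its lowest located minimum at ωB97M-V/def2-TZVP//B3LYP-D3(BJ)/def2-SVP in the gas phase that comes to 13.0 kcal/mol.

The enthalpy of activation is the enthalpy difference between the saddle point and the reactant, with zero-point and thermal contributions added to the electronic energy. Next comes a barrier in enthalpy above the reactant at its lowest located minimum at ωB97M-V/def2-TZVP//B3LYP-D3(BJ)/def2-SVP in the gas phase that comes to 12.2 kcal/mol. The step then shows a barrier in free energy (harmonic, 1 atm) above the reactant at its lowest located minimum at ωB97M-V/def2-TZVP//B3LYP-D3(BJ)/def2-SVP in the gas phase that comes to 14.9 kcal/mol. A separate treatment of the soft vibrations gives a barrier in free energy (low modes after Grimme, 1 atm) above the reactant at its lowest located minimum at ωB97M-V/def2-TZVP//B3LYP-D3(BJ)/def2-SVP in the gas phase that comes to 14.3 kcal/mol. With the standard state changed, the step has a barrier in free energy (low modes after Grimme, 1 M) above the reactant at its lowest located minimum at ωB97M-V/def2-TZVP//B3LYP-D3(BJ)/def2-SVP in the gas phase that comes to 14.3 kcal/mol.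

The structures can stay while the method changes. Keeping the structures of the saddle point and of the minima on both sides as B3LYP-D3(BJ)/def2-SVP gave them, the barrier in electronic energy above the reactant at its lowest located minimum in the gas phase is 11.0 kcal/mol at B3LYP-D3(BJ)/def2-SVP, 11.8 kcal/mol at M06-2X/6-31G(d), 13.7 kcal/mol at M06-2X/def2-TZVP, 13.6 kcal/mol at ωB97X-D/6-311+G(d,p) and 13.2 kcal/mol at ωB97M-V/def2-TZVP. Taken singly, going from B3LYP-D3(BJ)/def2-SVP to M06-2X/def2-TZVP//B3LYP-D3(BJ)/def2-SVP, in electronic energy in the gas phase, raises the barrier, counted from the reactant at its lowest located minimum, by 2.8 kcal/mol.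

Continuum solvent comes last in this survey: going from the gas phase to the SMD (solvation model based on density) continuum model of acetonitrile at B3LYP-D3(BJ)/def2-SVP, in electronic energy, lowers the barrier, counted from the reactant at its lowest located minimum, by 1.3 kcal/mol.

The step leads to the cyclohexa-2,4-dienone. The path ends with a -23.7 kcal/mol reaction energy in electronic energy between the minima at the two ends of the path at ωB97M-V/def2-TZVP//B3LYP-D3(BJ)/def2-SVP in the gas phase. The second figure for this step is a -21.9 kcal/mol reaction energy in electronic energy between the separate, relaxed molecules of the two sides at ωB97M-V/def2-TZVP//B3LYP-D3(BJ)/def2-SVP in the gas phase. The blind forecast of -21.0 kcal/mol for the reaction energy in electronic energy between the separate, relaxed molecules of the two sides at ωB97M-V/def2-TZVP//B3LYP-D3(BJ)/def2-SVP in the gas phase came out 0.9 kcal/mol too high, which counts as a hit.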